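Let us start with what sits on the reacting atoms in `C=C/[CH:9]=[N+:5](\C)[CH2-:3].C[Se][CH:8]=[CH2:6]>>C=C[C@@H:9]1[N:5](C)[CH2:3][C@@H:8]([Se]C)[CH2:6]1`. C9 carries a vinyl group, N5 carries a methyl group and a formal positive charge, and C3 is a methylene end with a formal negative charge. On the other molecule, C8 carries a methylselanyl group and C6 is a methylene end. Partner A is `C=C/[CH:9]=[N+:5](/[CH2-:3])C`, which bears C3, N5 and C9, and partner B is `[CH2:6]=[CH:8][Se]C`, which bears C6 and C8.

As drawn, from left to right, this step is a 1,3-dipolar cycloaddition of an azomethine ylide to an alkene.

Reading across the arrow, C9-C6 forms and C3-C8 forms, so a five-membered ring closes through N5. C9-N5 drops to a single bond, and C6-C8 drops to a single bond. That leaves us with several open questions. Does one new bond run ahead of the other? Where between the two ends of the path does the saddle point lie? Which partner gives electrons, and what does it cost to bend each one into shape?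

We need one convention on the board: the charges are IAO charges and the bond orders are of Wiberg's kind, in the IAO basis, at B3LYP-D3(BJ)/def2-SVP. Let us take the geometry next. The optimised saddle point has 2.43 Å for C9-C6 and 2.45 Å for C3-C8 at the transition state. At the other end of the path we find C9-C6 measuring 1.56 Å at the product end of the path and C3-C8 measuring 1.56 Å. Turning to bond orders, C9-C6 has made 21% of its change in bond order at the transition state, and C3-C8 has made 22% of its change in bond order. C3-C8 and C9-C6 are about equally far along at the transition state. On the partners' old bonds, the same structure carries a C9-N5 bond order of 1.27 at the transition state, a C6-C8 bond order of 1.67 and an N5-C3 bond order of 1.33. The transition state is early, and the path runs in one stage.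

Now, which way do the electrons go? Partner A has given up 0.16 e of charge at the transition state, and partner B has taken up 0.16 e of charge at the transition state. For the frontier orbitals, the gap from the HOMO of partner B to the LUMO of partner A at B3LYP-D3(BJ)/def2-SVP, 4.8 eV, is larger than the gap from the HOMO of partner A to the LUMO of partner B at B3LYP-D3(BJ)/def2-SVP, 4.1 eV.

We can turn to energies. What follows is electronic energy at ωB97M-V/def2-TZVP on geometries from B3LYP-D3(BJ)/def2-SVP in the gas phase wherever nothing else is named, with each barrier counted from the separated molecules. What does the bending cost? The calculation needs 6.2 kcal/mol of electronic energy to distort partner A into its transition-state shape at B3LYP-D3(BJ)/def2-SVP in the gas phase and 7.2 kcal/mol of electronic energy to distort partner B into its transition-state shape at B3LYP-D3(BJ)/def2-SVP in the gas phase. Against those costs stands an electronic interaction energy of -16.1 kcal/mol between the two distorted partners at the transition state at B3LYP-D3(BJ)/def2-SVP in the gas phase.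

How high is the barrier? For this step we have a barrier of -1.4 kcal/mol in electronic energy above the separated molecules at ωB97M-V/def2-TZVP//B3LYP-D3(BJ)/def2-SVP in the gas phase. Starting from the complex, the path has a barrier of 2.0 kcal/mol in electronic energy above the complex of the two partners at ωB97M-V/def2-TZVP//B3LYP-D3(BJ)/def2-SVP in the gas phase. And where does the step end? It closes with a reaction energy of -69.4 kcal/mol in electronic energy between the separate, relaxed molecules of the two sides at ωB97M-V/def2-TZVP//B3LYP-D3(BJ)/def2-SVP in the gas phase.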